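How high is the barrier on each of the two paths, exo and endo, by which the diene `[CH2:1]=[C:4]1CC[C:9]1=[CH2:3]` and the aldehyde `[O:7]=[CH:5]c1ccccc1Cl` join, and how do their transition states compare?

In the diene, C1 and C3 are methylene ends, each carrying two hydrogens. C1 is double-bonded to C4, and C3 is double-bonded to C9. C4 and C9 are bonded to each other and belong to a four-membered ring completed by two further methylene groups. In the aldehyde, C5 is double-bonded to O7 and carries one hydrogen and a benzene ring. That ring bears a chlorine on the carbon next to the one attached to C5.

The labelled reaction is `C1C[C:9](=[CH2:3])[C:4]1=[CH2:1].Clc1ccccc1[CH:5]=[O:7]>>Clc1ccccc1[C@@H:5]1[CH2:1][C:4]2=[C:9](CC2)[CH2:3][O:7]1`. Two bonds form, C1-C5 and C3-O7, and a six-membered ring closes through C5, C1, C4, C9, C3 and O7. C4-C9 rises to a double bond, while C1-C4, C9-C3 and C5-O7 each drop to a single bond. Both paths make these same bonds and reach the same product, `Clc1ccccc1[C@@H]1CC2=C(CC2)CO1`. The fork is one of name: one path is exo and the other endo, and in both the reacting atoms form a ring of six atoms.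

From these structures, attention would go to the aryl ring on C5. The forecaster reasoned, mistakenly, that the chlorine would twist this ring against the plane of the carbonyl group; the free aldehyde is essentially planar, with its oxygen turned away from the chlorine. The forecaster pictured the supposedly twisted ring over the diene and its small ring on the endo path. It reasoned that this placement would cost energy. It thought that the attraction between ring and diene would be too small to repay that cost. On the exo path the ring and its chlorine should relax away from everything. The forecaster expected that the exo path would have the lower barrier and that a gap of a definite size would separate the two.

Unless the sentence names something else, read every energy as electronic energy at ωB97M-V/def2-TZVP on geometries from B3LYP-D3(BJ)/def2-SVP in the gas phase and every barrier as measured from the separated molecules. On the order of the two barriers, the blind forecast that the exo path would have the lower barrier does not hold: the barrier in electronic energy above the separated molecules at ωB97M-V/def2-TZVP//B3LYP-D3(BJ)/def2-SVP in the gas phase on the endo path, 22.0 kcal/mol, is lower than that on the exo path, 24.9 kcal/mol. The blind forecast of 1.2 kcal/mol for the gap by which the exo path would lie below the other, both barriers taken in electronic energy above the separated molecules at ωB97M-V/def2-TZVP//B3LYP-D3(BJ)/def2-SVP in the gas phase, came out 4.1 kcal/mol too large.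

In the calculation, the barrier in electronic energy above the separated molecules at ωB97M-V/def2-TZVP//B3LYP-D3(BJ)/def2-SVP in the gas phase of the exo path lies 2.9 kcal/mol above that of the endo path. The endo path is favoured over the exo path, of the paths computed.

Turning to the transition states themselves, the charges are IAO charges and the bond orders are of Wiberg's kind, in the IAO basis, at B3LYP-D3(BJ)/def2-SVP. As to their place along the reaction path, the transition state is central in both paths. The two forming bonds and the four atoms that carry them come next: the two paths are about the same in the share of its change in bond order that C1-C5 has made, the share of its change in bond order that C3-O7 has made, the charge on C1, the charge on C3, the charge on C5 and the charge on O7, all at the transition state.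

Both paths end in one product, and the reaction energy in electronic energy between the separate, relaxed molecules of the two sides at ωB97M-V/def2-TZVP//B3LYP-D3(BJ)/def2-SVP in the gas phase on the endo path, -22.7 kcal/mol, and that on the exo path, -22.7 kcal/mol, are about the same. Finally, the barrier in electronic energy above the separated molecules at B3LYP-D3(BJ)/def2-SVP in the gas phase on the endo path, 16.9 kcal/mol, is lower than that on the exo path, 19.6 kcal/mol.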